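Note to self: one starting ring, two ways out. The ring is `CC(=O)O[C:4]1=[CH:3][C@H:5](C)[S:7](=O)(=O)[CH2:6]1`, and it comes apart into a diene and `O=S=O`. The Z-alkene path runs `CC(=O)O[C:4]1=[CH:3][C@H:5](C)[S:7](=O)(=O)[CH2:6]1>>CC(=O)O[C:4](/[CH:3]=[CH:5]\C)=[CH2:6].O=[S:7]=O`, and the E-alkene path runs `CC(=O)O[C:4]1=[CH:3][C@H:5](C)[S:7](=O)(=O)[CH2:6]1>>CC(=O)O[C:4](/[CH:3]=[CH:5]/C)=[CH2:6].O=[S:7]=O`.

Read the labels off the ring before anything else. The ring has five atoms, four carbons and one sulfur. The methyl group stands on C5, the ester group is joined through its oxygen to C4, and C6 is the methylene carbon between C4 and S7. The ring double bond is C3-C4.

Both paths have the same list of bond changes. C5-S7 breaks and C6-S7 breaks, and S7 leaves with both its oxygens. C5-C3 rises to a double bond, C4-C6 rises to a double bond, and C3-C4 drops to a single bond. No hydrogen moves, and the ester group stands outside the list. The diene is the chain C6, C4, C3, C5, with a double bond at each end and the single bond C3-C4 between them.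

The paths differ at one place, the new C5-C3 double bond. In the Z-alkene product, the methyl group on C5 and the atom C4 stand on the same side of it. In the E-alkene product they stand on opposite sides.

What is open? How far has C6-S7 come at each transition state? Is that transition state early, central or late? How high is each barrier? Which path comes out favoured, and by how much? Where do the two transition states differ?

Conventions for the bond talk: by bond order is meant the Wiberg bond order in the IAO basis, by charge the IAO charge, at B3LYP-D3(BJ)/def2-SVP. Each saddle point below gets the same three items: the progress of C6-S7, the charge on C6 and the charge on S7. The order stays the same throughout, Z-alkene and then E-alkene, to keep them readable side by side.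

Take the Z-alkene path. Along it, C6-S7 has covered 52% of the way to its product bond order at the Z-alkene transition state. The saddle point shows C6 with a charge of -0.36 e and S7 with a charge of 1.48 e.

Now the E-alkene path, from the same ring. Here C6-S7 has covered 44% of the way to its product bond order at the E-alkene transition state. The saddle point shows C6 with a charge of -0.38 e and S7 with a charge of 1.51 e.

As for the position along the path, the transition state is central in both paths.

Now the heights. Energies are given in electronic energy at ωB97M-V/def2-TZVP//B3LYP-D3(BJ)/def2-SVP in the gas phase, unless something else is named, and a barrier is counted from the reactant at its lowest located minimum. For the two paths, going from the E-alkene path to the Z-alkene path raises the barrier in electronic energy above the reactant at its lowest located minimum at ωB97M-V/def2-TZVP//B3LYP-D3(BJ)/def2-SVP in the gas phase by 5.1 kcal/mol, from 32.3 kcal/mol to 37.4 kcal/mol. With that gap on the page, the E-alkene path is favoured over the Z-alkene path, of the paths computed.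

Where do the two saddle points part ways? Some of the picture is shared: the two paths are about the same in the share of its change in bond order that C5-S7 has made and the charge on C5, all at the transition state. Next comes the bond that C6 and S7 share: the share of its change in bond order that C6-S7 has made at the Z-alkene transition state, 52%, is larger than that at the E-alkene transition state, 44%. On the sulfur atom, the charge on S7 at the Z-alkene transition state, 1.48 e, is more negative than that at the E-alkene transition state, 1.51 e.

As for the end points of the two paths, the reaction energy in electronic energy between the separate, relaxed molecules of the two sides at ωB97M-V/def2-TZVP//B3LYP-D3(BJ)/def2-SVP in the gas phase on the E-alkene path, 17.0 kcal/mol, is lower than that on the Z-alkene path, 20.4 kcal/mol. A final look at the two barriers: the barrier in electronic energy above the reactant at its lowest located minimum at B3LYP-D3(BJ)/def2-SVP in the gas phase on the Z-alkene path, 22.9 kcal/mol, is higher than that on the E-alkene path, 19.2 kcal/mol.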